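`CO[C@@H:4]1[CH:1]=[CH:6][S:5]1>>CO/[CH:4]=[CH:1]/[CH:6]=[S:5]`

`Brc1ccc([C@@H:4]2[CH:1]=[CH:6][S:5]2)cc1>>Brc1ccc(/[CH:4]=[CH:1]/[CH:6]=[S:5])cc1`

The two reactions drawn here belong to one class: read from left to right, each is a four-electron ring opening of a 2H-thiete.

The single change between the two structures is the group on C4: the methoxy member carries a methoxy group there, joined through its oxygen, and the 4-bromophenyl member carries a 4-bromophenyl group, joined through a ring carbon, with the bromine para to that carbon. Each reactant is a four-membered ring of one sulfur atom and three carbon atoms. Around this ring, C4 is bonded to C1 and S5, C1 is doubly bonded to C6, and C6 is bonded to S5; C4 also bears one hydrogen. In both members S5-C4 breaks and the ring opens. C1-C4 rises to a double bond, S5-C6 rises to a double bond, and C6-C1 drops to a single bond. The varied group sits directly on C4, an atom at one end of the bond that breaks. Each product is an open-chain thioaldehyde with S5 at one terminus and the varied group at the other, drawn trans to C6 across the C1-C4 double bond.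

A barrier means, for both members, the height above the reactant at its lowest located minimum; all barriers here are electronic energies in the gas phase; no structure is optimised anew for either level: the geometries are those of B3LYP-D3(BJ)/def2-SVP; no lower barrier is named where the two lie within 1.0 kcal/mol.

The methoxy member's barrier stands at 8.0 kcal/mol and the 4-bromophenyl member's at 13.9 kcal/mol at B3LYP/def2-SVP: the two lie 5.9 kcal/mol apart, and the methoxy member has the lower barrier.

At B3LYP-D3(BJ)/def2-SVP the barrier is 8.4 kcal/mol for the methoxy member and 14.5 kcal/mol for the 4-bromophenyl member, a gap of 6.1 kcal/mol with the methoxy member as the lower.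

Set against B3LYP/def2-SVP, B3LYP-D3(BJ)/def2-SVP moves the methoxy member's barrier by +0.4 kcal/mol and the 4-bromophenyl member's by +0.6 kcal/mol; the gap, the 4-bromophenyl member's barrier less the methoxy member's, goes from +5.9 kcal/mol to +6.1 kcal/mol: a move of 0.2 kcal/mol.

With 54 pairs of 45 reactions of this class counted, a gap moves by 0.2 kcal/mol in the median where a barrier moves by 0.5 kcal/mol (sizes alone), and by 0.6 kcal/mol or less in eight pairs of ten; where the gap is called at B3LYP/def2-SVP, in 38 pairs, the order holds at B3LYP-D3(BJ)/def2-SVP in 37, turns in none and is too close to call in 1; the count takes in this pair too.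

Where a further pair of the class comes in, the gap at B3LYP-D3(BJ)/def2-SVP is usually found within 0.6 kcal/mol of the gap at B3LYP/def2-SVP; a barrier by itself moves by 0.5 kcal/mol in the median, at least twice as far as a gap (0.2 kcal/mol); the 0.6 kcal/mol comes from the spread of the gaps' moves and says nothing of the error of either level.

Here the gap moves by 0.2 kcal/mol, which is within the allowance of 0.6 kcal/mol; and the order stands: the lower barrier is the methoxy member's at B3LYP/def2-SVP and at B3LYP-D3(BJ)/def2-SVP.

How often such an estimate holds was counted on some computed cases of the class; for further cases it may hold less often.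

With the geometries unchanged, a better level, ωB97M-V/def2-TZVP, gives barriers of 13.5 kcal/mol for the methoxy member and 22.3 kcal/mol for the 4-bromophenyl member.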